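In the reactant, `CO[C@H:8]1[C:6](=O)[CH:1]=[C:5]1c1cc(F)cc(F)c1`, C8 carries a methoxy group and one hydrogen, and it is the stereogenic centre of the molecule. C5, bonded to C8, carries a phenyl ring with two fluorine atoms, both meta to the point of attachment. C1, the other neighbour of C5, carries one hydrogen and no other group. C6 is the carbonyl carbon, bonded to C1 and to C8, with its oxygen as its sole substituent.

Read as a whole, the molecule is a ketone in a four-membered carbon ring, and that ring also holds one carbon-carbon double bond, with the carbonyl group joined directly to one end of it. The methoxy-bearing ring carbon lies between the carbonyl carbon and the aryl-bearing end of that double bond.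

The whole change is written `CO[C@H:8]1[C:6](=O)[CH:1]=[C:5]1c1cc(F)cc(F)c1>>CO/[CH:8]=[C:5](\c1cc(F)cc(F)c1)[CH:1]=[C:6]=O`. One bond breaks in it: C6-C8, the ring bond between the carbonyl carbon and the methoxy-bearing carbon, is lost, and the ring opens to a chain. In the same step, C5-C8 rises to a double bond, C6-C1 rises to a double bond, and C1-C5 drops to a single bond.

The product, `CO/[CH:8]=[C:5](\c1cc(F)cc(F)c1)[CH:1]=[C:6]=O`, is an open-chain ketene. C6 ends as the central carbon of the ketene unit, flanked by its oxygen and by C1, and C1 keeps its hydrogen. The methoxy group remains on C8, which now stands at the far end of the chain with its hydrogen. The difluorophenyl ring remains on C5, the carbon that now joins the alkene part to the ketene part. As drawn, the methoxy group and the difluorophenyl ring stand on the same side of the double bond between C5 and C8.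

A card of this reaction's class is counted over 45 reactions that we have computed ourselves, each with a path that joins its two ends; each is, as drawn, an electrocyclic ring opening of a cyclobutenone to a vinylketene; all of them are computed here along the path that forms the new stereogenic double bond in the (Z) form, start from a cyclobutenone with a group at position 4, and have an aryl or hetaryl group as their varied group. At ωB97M-V/def2-TZVP//B3LYP-D3(BJ)/def2-SVP in the gas phase, all energies are electronic; a barrier counts from the minimum at the reactant end of the path. Eight of ten barriers of the card lie between 21.7 kcal/mol and 32.7 kcal/mol; the median is 26.0 kcal/mol. Tried on its own members, each left out in turn, the median of the others misses the calculated barrier by 3.2 kcal/mol on the mean; 42% of these estimates lie within two kcal/mol. Made without this reaction, the estimate is 26.0 kcal/mol. The calculation gives a barrier of 25.3 kcal/mol. That lies inside the span of the card's middle eight tenths. At 0.7 kcal/mol too high, the estimate's miss is smaller than the card's mean error of 3.2 kcal/mol. At the saddle point, for C6-C8 eight of ten of the card's reactions have 2.09 Å to 2.17 Å, the card estimates 2.13 Å, and the calculation gives 2.08 Å. The saddle point is central, judged by how far the bond changes have come.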